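`C[C:9](C(N)(N)C[CH3:1])=[O:5]`

Bonds C1-C9 and O5-H1 have to be made and bond C1-H1 has to be broken in `C[C:9](C(N)(N)C[CH3:1])=[O:5]>>C[C:9]1([OH:5])C(N)(N)C[CH2:1]1`. A class means here the same pattern of bonds that form, break or change their order, between the same elements; its members are steps of two public data sets, computed anew. The reactant, `[CH3:1]CC(N)(N)[C:9](C)=[O:5]`, is an open-chain ketone with five carbons in its chain. Its carbonyl carbon C9 carries the carbonyl oxygen O5, a methyl group and a quaternary carbon. That quaternary carbon bears two primary amino groups and an ethyl group. The end of the ethyl group is C1, a methyl carbon with three hydrogens, one of which is H1. Two carbon atoms, the quaternary carbon and the methylene carbon of the ethyl group, lie between C1 and C9 in the reactant. O5 bears no hydrogen there and is bonded to C9 alone. The step is intramolecular: one molecule enters, one molecule leaves, and its atoms stay the same. The hydrogen H1 passes from C1 to O5, and C1 becomes bonded to C9. The C9-O5 double bond drops to a single bond. Both amino groups stay on their carbon, and their bonds are absent from the list of changes. At the saddle point, C1, C9, O5 and H1 form a ring of four atoms. In the product, `C[C:9]1([OH:5])[CH2:1]CC1(N)N`, the new C1-C9 bond closes a cyclobutane ring, and the two amino groups now sit on a ring carbon. C9 is now a ring carbon bearing the methyl group and a hydroxyl group made of O5 and the former H1, which makes the product a tertiary alcohol, and C1 is a ring methylene carbon. Geometries from B3LYP-D3(BJ)/def2-SVP; on them electronic energies in the gas phase, barriers from the minimum at the reactant end of the path. This step's barrier reads 88.9 kcal/mol at B3LYP/def2-SVP and 88.3 kcal/mol at B3LYP-D3(BJ)/def2-SVP, a move by -0.6 kcal/mol. The 95 steps of its class computed alike show -0.5 kcal/mol in the median for that change, eight of ten between -1.4 kcal/mol and 0.0 kcal/mol: this step lies inside that span. Between B3LYP/def2-SVP and B3LYP-D3(BJ)/def2-SVP the class's median move is small, -0.5 kcal/mol: on a next step of this class computed alike it is the allowance that counts: 0.9 kcal/mol around the barrier at B3LYP/def2-SVP with the median added, as in eight of ten or more of these steps. On this step itself 88.9 kcal/mol with the median added gives 88.4 kcal/mol, 0.1 kcal/mol from the 88.3 kcal/mol at B3LYP-D3(BJ)/def2-SVP: within that allowance; taken as it is, the barrier at B3LYP/def2-SVP misses that at B3LYP-D3(BJ)/def2-SVP by 0.6 kcal/mol; this step is itself among the 95 steps counted.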